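Question: for the step `C#[C:5][CH2:6][C:1](N)=[O:2]>>C#[C:5][O:2][C:1](N)=[CH2:6]`, what did a forecast made from the structures alone expect of the barrier, of the two partial bonds and of the place of the transition state, and what does the calculation give?

The forecaster could see the reactant `C#[C:5][CH2:6][C:1](N)=[O:2]`, the product `C#[C:5][O:2][C:1](=[CH2:6])N` and the list of bonds that change. It could see no energy, no length and no bond order. From the drawn structures the step reads as follows. The ethynyl group is attached through C5. O2-C5 forms and C6-C5 breaks. C1-C6 rises to a double bond and C1-O2 drops to a single bond. The amino group stays on C1. The reacting atoms C1, C6, C5 and O2 make up a ring of four atoms at the transition state.

On the barrier, the forecaster reasoned that a shift of a carbon group across a ring of four atoms would be costly on orbital grounds. It thought that the second pi system of the alkynyl group could take up electrons from the breaking bond and pass them into the forming one. That help was expected to soften the penalty only in part. The forecaster pictured C5 bridging both C6 and O2 at an acute angle through long and weak partial bonds. The forecaster expected the amino group to steady positive character at C1 to a small degree. From all this it guessed a high barrier of the kind that it held to be typical of cramped thermal rearrangements.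

On the geometry, the forecaster reasoned that trading an amide carbonyl for an alkynyl enol ether should cost energy. It inferred that the transition state should therefore look like the product. The breaking bond was expected to be well stretched, and the forming bond was expected to be fairly short already.

Now the calculation. For what follows on the bonds, the bond orders are of Wiberg's kind, in the IAO basis and the charges are IAO charges, at B3LYP-D3(BJ)/def2-SVP. The saddle point shows lengths of 1.45 Å for O2-C5 and 1.91 Å for C6-C5 at the transition state. For scale, the calculation gives C6-C5 measuring 1.46 Å at the reactant end of the path and O2-C5 measuring 1.30 Å at the product end of the path. At the saddle point the calculation gives an O2-C5 bond order of 0.85 at the transition state and a C6-C5 bond order of 0.52. On the course of the path, the path runs in one stage, and along the path O2-C5 changes before C6-C5.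

For the energies, the level is M06-2X/def2-TZVP//B3LYP-D3(BJ)/def2-SVP in the gas phase and the energies are given in electronic energy, unless something else is named; a barrier is counted from the minimum at the reactant end of the path. The calculation gives an 88.3 kcal/mol barrier in electronic energy above the minimum at the reactant end of the path at M06-2X/def2-TZVP//B3LYP-D3(BJ)/def2-SVP in the gas phase. Across the whole step it gives a reaction energy of 36.9 kcal/mol in electronic energy between the minima at the two ends of the path at M06-2X/def2-TZVP//B3LYP-D3(BJ)/def2-SVP in the gas phase.

The verdicts come guess by guess. On the height of the climb, the blind forecast of 60.0 kcal/mol for the barrier in electronic energy above the minimum at the reactant end of the path at M06-2X/def2-TZVP//B3LYP-D3(BJ)/def2-SVP in the gas phase came out 28.3 kcal/mol too low. On the new bond to oxygen, the blind forecast of 1.95 Å for O2-C5 at the transition state came out 0.50 Å too long. On the bond that is given up, the forecast of 2.05 Å for C6-C5 came out 0.14 Å too long, which counts as a hit. On the place of the saddle point along the path, the blind forecast that the transition state would be late holds: the transition state is late.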